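Start with the groups around the reacting atoms in `COC(=O)[C:8]1=[CH:4][C@H:3]2[C@H](C)[C@@H](CO)[C@@H:1]1[O:2][C:7]2=O>>COC(=O)[C:8]1=[CH:1][C@H](CO)[C@@H](C)[CH:3]=[CH:4]1.O=[C:7]=[O:2]`: a methyl ester sits on C8, the ring carbon next to C1 carries a hydroxymethyl group, and the ring carbon next to C3 carries a methyl group. The step drawn here, read from left to right, is a retro-Diels-Alder loss of carbon dioxide from the bicyclic adduct of a 2-pyrone and an alkene.

On the left stands one bicyclic molecule. Its main frame is a six-membered carbon ring with one double bond, C4-C8. A two-atom bridge spans that ring, running from C1 through O2 and C7 to C3. C7 also bears a carbonyl oxygen, which makes the bridge a cyclic ester. The two bridgehead carbons, C1 and C3, carry one hydrogen each.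

On the right stand two molecules. One is carbon dioxide, made up of C7, O2 and the carbonyl oxygen. The other is a six-membered carbon ring with two double bonds, a cyclohexadiene.

Two bonds break: C3-C7 and C1-O2. These are the two links between the bridge and the ring. No pair of atoms that is unbonded on the left is bonded on the right. In the ring, C3-C4 rises to a double bond, C8-C1 rises to a double bond, and C4-C8, between them, drops to a single bond. In the bridge, O2-C7 rises to a double bond. The ester-bearing C8 is an inner carbon of the new diene, and C3 and C1 are its two ends. Both of those end carbons are stereocentres as drawn on the left and double-bond carbons on the right.

Geometries, harmonic frequencies and energies are all computed at B3LYP-D3(BJ)/def2-SVP in the gas phase; the class is one in which one molecule becomes two; a reaction energy here is the product side's energy less the reactant side's, taken between the separate, relaxed molecules of the two sides. For this step the calculation gives a reaction energy of -0.9 kcal/mol in electronic energy and of -4.3 kcal/mol with zero-point energy: its correction is -3.4 kcal/mol. The correction is a change in zero-point energy, the energy that every vibration keeps even at absolute zero: where one molecule splits, some of its vibrations turn into translation and rotation of the two parts, which takes from the product side's zero-point energy. Taking every class together, over 8,144 computed steps in which one molecule becomes two, none larger than 24 non-hydrogen atoms, the corrections have their median at -3.8 kcal/mol; -5.0 kcal/mol to -2.4 kcal/mol holds four in five; a step of an unknown class can go by this: take 3.8 kcal/mol off its electronic reaction energy, give or take 1.4 kcal/mol. Narrowed to this class (384 counted steps) the median correction is -3.6 kcal/mol and four in five fall between -3.8 kcal/mol and -3.1 kcal/mol; the step told here stands inside that range. The reaction energy with zero-point energy of a further step of this class is estimated by its electronic reaction energy less 3.6 kcal/mol, the margin being 0.5 kcal/mol, that range's farthest reach from its median; neither margin says how accurate a reaction energy is at this level: each measures the spread of the correction. For this step the count of molecules alone leads to -4.7 kcal/mol, the calculation to -4.3 kcal/mol: a gap of 0.4 kcal/mol, inside the count's margin of 1.4 kcal/mol. By the class's rule the estimate is -0.9 kcal/mol less 3.6 kcal/mol, or -4.5 kcal/mol: a gap of 0.2 kcal/mol to the computed -4.3 kcal/mol, inside that rule's margin of 0.5 kcal/mol; the nearer estimate is the class's.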